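Which groups sit on the reacting atoms of `O=[C:9]1O[CH2:4][CH:6](O)[O:8]1>>O[CH:6]=[O:8].O=[C:9]1O[CH2:4]1`? C6 bears a hydroxyl group and one hydrogen, C4 is a methylene carbon next to it, and C9 is the carbonyl carbon of a cyclic carbonate. The steps classed with this one are steps that start from one molecule, taken from two public data sets and computed anew; they share one pattern of bonds with it: a carbon-carbon bond forms, a carbon-carbon bond breaks, a carbon-oxygen bond breaks and a carbon-oxygen single bond becomes a double bond. Of a structure only the changing bonds, and which of them have an atom in common, decide on membership; 10 non-hydrogen atoms is the largest member's size.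

What does the ring of the reactant `O=[C:9]1O[CH2:4][CH:6](O)[O:8]1` hold? It has five members: C9, O8, C6, C4 and a second ring oxygen that links C4 to C9. C9 bears three oxygens: its carbonyl oxygen, O8 and that second ring oxygen. C6 bears two oxygens: O8 and the oxygen of the hydroxyl group.

Which bonds change? C6-C4 breaks, and C9-O8 breaks, so the one ring is cut at two places and two molecules leave. C4-C9 forms, a new bond between the methylene carbon and the carbonyl carbon. C6-O8 rises to a double bond. At the saddle point the reacting atoms C4, C6, O8 and C9 form a ring of four atoms.

What is new in the products? C6 and O8 now make up the carbonyl group of formic acid, `O=CO`. The other product, `O=[C:9]1[CH2:4]O1`, is a three-membered lactone, and its new ring holds C9, C4 and the former second ring oxygen.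

Counted from the minimum at the reactant end of the path: electronic energies, gas phase, geometries from B3LYP-D3(BJ)/def2-SVP throughout.

From M06-2X/def2-TZVP to ωB97M-V/def2-TZVP this step's barrier goes from 97.2 kcal/mol to 96.4 kcal/mol: by -0.8 kcal/mol. Among the 107 steps of its class computed alike the median move is -1.2 kcal/mol; between -2.2 kcal/mol and 0.0 kcal/mol lie eight of ten: this step lies inside that span. Take the barrier at M06-2X/def2-TZVP of a next step computed alike and add the median of its class; the barrier at ωB97M-V/def2-TZVP should lie within 1.2 kcal/mol of that: eight of ten or more of the counted steps lay inside. If nothing is added, this step's barrier at M06-2X/def2-TZVP is 0.8 kcal/mol off the one at ωB97M-V/def2-TZVP; the sum with the median, 96.0 kcal/mol, is 0.4 kcal/mol off, within the allowance. This step is one of the 107 steps counted.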